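A: In `CCC[N:8]=[C:1]=[N:9]C.[O:6]=[CH:3][OH:5]>>CCC/[N:8]=[C:1](/[NH:9]C)[O:6][CH:3]=[O:5]`, which bonds have to be made and which broken, and what reaction energy does the calculation give the step?

B: N9-H5 and C1-O6 have to be made, and O5-H5 has to be broken. The step drawn here, read from left to right, is an addition of a carboxylic acid to a carbodiimide over a ring of six, giving the O-acylisourea. Take the two molecules of the left side in turn. The carbodiimide `CCC[N:8]=[C:1]=[N:9]C` has C1 at its centre, double-bonded to N8 and to N9; N8 bears the propyl group and N9 bears the methyl group. The acid `[O:6]=[CH:3][OH:5]` is formic acid: C3 carries one hydrogen, a double bond to O6 and a single bond to O5, and H5 is bonded to O5. The right side is one molecule, `CCC/[N:8]=[C:1](/[NH:9]C)[O:6][CH:3]=[O:5]`. At the nitrogen end of the new molecule, N9 carries the former H5 beside its methyl group, and N9-C1 drops to a single bond. At the oxygen end, C1 is linked to C3 through O6, which makes the product a formyl group on an oxygen of C1. The two oxygens of the acid have changed places in the drawing: O6-C3 drops to a single bond, and C3-O5 rises to a double bond. O5, the atom that held H5 on the left, is the terminal carbonyl oxygen on the right, and O6, terminal on the left, stands between two carbons on the right.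

In this class two molecules become one; geometries, harmonic frequencies and energies are all computed at B3LYP-D3(BJ)/def2-SVP in the gas phase; both reaction energies are differences between the separate, relaxed molecules of the two sides, product side less reactant side. This step's reaction energy is -20.2 kcal/mol in electronic energy and -17.3 kcal/mol with zero-point energy: a correction of +2.9 kcal/mol. Every vibration keeps some energy even at absolute zero, its zero-point energy, and the correction is the change of that energy; two molecules end as one, so free motion has turned into further vibrations, and the product side holds more zero-point energy. Class aside, over 30,156 computed steps in which two molecules become one, none larger than 28 non-hydrogen atoms, the corrections centre on a median of +4.5 kcal/mol, with four in five between +3.4 kcal/mol and +5.6 kcal/mol; for a step whose class is not counted, that gives the rule by the count of molecules: electronic reaction energy plus 4.5 kcal/mol, margin 1.1 kcal/mol. That count is mostly of cycloadditions, though, and a whole class of any kind can lie outside its margin. +2.7 kcal/mol is the median correction of 71 counted steps of this one class; four in five of them lie from +2.5 kcal/mol to +3.0 kcal/mol; the step told here stands inside that range. The class's own rule puts the reaction energy with zero-point energy of a further step of the class at its electronic reaction energy plus 2.7 kcal/mol, margin 0.3 kcal/mol, that range's farthest reach from its median, which covers at least four in five of the counted steps; a margin here is on the correction alone, not on the reaction energy's own accuracy. On this step the rule by the count of molecules gives -15.7 kcal/mol against -17.3 kcal/mol computed: 1.6 kcal/mol apart, outside the count's margin of 1.1 kcal/mol. With the class known, -20.2 kcal/mol plus 2.7 kcal/mol comes to -17.5 kcal/mol, which leaves 0.2 kcal/mol to the computed -17.3 kcal/mol, inside the class's margin of 0.3 kcal/mol; the nearer estimate is the class's.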